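`[CH:4]#[N+:5][CH2-:1].Fc1cccc([C:9]#[CH:6])c1>>Fc1cccc([C:9]2=[CH:6][CH2:1][N:5]=[CH:4]2)c1`

`c1ccc([C:4]#[N+:5][CH2-:1])cc1.Fc1cccc([C:9]#[CH:6])c1>>Fc1cccc([C:9]2=[CH:6][CH2:1][N:5]=[C:4]2c2ccccc2)c1`

Read from left to right, both reactions drawn here are of one class: each is a 1,3-dipolar cycloaddition of a nitrile ylide to an alkyne.

One change between the two: C4 carries a hydrogen in the hydrogen member and a phenyl group in the phenyl member. Everything else in the two drawings is identical. The ylide is a three-atom chain, C4, N5, C1: a carbon-nitrogen triple bond with the positive charge on N5, and a negative charge on C1, the methylene end. Its partner in both members is a terminal alkyne on a benzene ring. C6 is the end carbon and carries a hydrogen, C9 is the inner carbon bound to the ring, and the fluorine stands meta to the alkyne.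

Bonds, once for both members: C4-C9 forms and C1-C6 forms. Nothing breaks outright. C9-C6 drops to a double bond.

Note on position: the changed group sits directly on a reacting atom. C4 is one end of the ylide and gains one of the two new bonds.

Products: each is a neutral five-membered ring running C9, C6, C1, N5, C4, with a methylene at C1 and a carbon-nitrogen double bond in the ring. The fluorophenyl ring stays on C9, and C4 keeps its hydrogen in the hydrogen member and its phenyl group in the phenyl member.

Every barrier below is an electronic energy in the gas phase; no structure is optimised anew for either level: the geometries are those of B3LYP-D3(BJ)/def2-SVP; both members' barriers are counted from the separated molecules; no lower barrier is named where the two lie within 1.0 kcal/mol.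

At M06-2X/def2-TZVP the calculation gives 9.3 kcal/mol for the hydrogen member and 7.1 kcal/mol for the phenyl member; the gap is 2.2 kcal/mol, and the lower barrier is the phenyl member's.

The hydrogen member comes to a barrier of 8.8 kcal/mol at ωB97M-V/def2-TZVP, the phenyl member to one of 7.8 kcal/mol; the gap, 1.0 kcal/mol, is too close to call.

Set against M06-2X/def2-TZVP, ωB97M-V/def2-TZVP moves the hydrogen member's barrier by -0.5 kcal/mol and the phenyl member's by +0.7 kcal/mol; the gap, the phenyl member's barrier less the hydrogen member's, goes from -2.2 kcal/mol to -1.0 kcal/mol: a move of 1.2 kcal/mol.

For the 173 pairs counted in this class, which 185 reactions make up, the same change of level moves a barrier by 0.4 kcal/mol in the median and a pair's gap by 0.2 kcal/mol, sizes without sign; eight of ten gaps move by 0.3 kcal/mol or less; among the 101 pairs with a called gap at M06-2X/def2-TZVP the order is the same at ωB97M-V/def2-TZVP for 97, the other way round for none and too close to call for 4; this pair is one of those counted.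

Turning to a further pair of the class, the gap at ωB97M-V/def2-TZVP is usually found within 0.3 kcal/mol of the gap at M06-2X/def2-TZVP; a barrier by itself moves by 0.4 kcal/mol in the median, at least twice as far as a gap (0.2 kcal/mol); what is counted is how the change of level carries through a pair, not the error of either level.

With 1.2 kcal/mol, the move of this pair's gap lies beyond the 0.3 kcal/mol that eight of ten keep; the order of the two is called at M06-2X/def2-TZVP and too close to call at ωB97M-V/def2-TZVP.

How often such an estimate holds was counted on some computed cases of the class; for further cases it may hold less often.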